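`C[CH:4](C)CC(=O)[CH:9]([OH:6])[NH2:2]>>C[CH:4](C)CC(=O)[CH:9]=[O:6].[NH3:2]`

As drawn, the reactant is a branched keto compound whose terminal carbon carries both a hydroxyl and an amino group; the products are a keto aldehyde and ammonia. C4-H6 and N2-H4 form, while O6-H6, C9-N2 and C4-H4 break, and the reacting atoms make up a ring of six at the transition state. In the calculation, where the path ends, the product molecules lie side by side in one complex.

In e, and in the order reactant end of the path, transition state, product end, the named atoms bear these IAO charges, at B3LYP-D3(BJ)/def2-SVP: H6 0.34, 0.26, 0.12; O6 -0.55, -0.57, -0.37; C9 0.15, 0.17, 0.23; N2 -0.56, -0.38, -0.68; H4 0.12, 0.28, 0.24; C4 -0.06, -0.29, -0.06. C4 is the tertiary carbon that bears the two methyl groups, and N2 is the nitrogen of the amino group on C9; at the transition state C4 is more negative than at the reactant end of the path, by 0.23 e, and than at the product end, by 0.23 e; at the transition state N2 is more positive than at the reactant end of the path, by 0.18 e, and than at the product end, by 0.30 e. Signs left aside, there is more charge on the named atoms at the transition state than at the reactant end of the path or at the product end.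

The Wiberg bond orders (IAO basis, at B3LYP-D3(BJ)/def2-SVP) of the bonds that change, again at the reactant end of the path, the transition state and the product end: C4-H6 0.00, 0.33, 0.93; N2-H4 0.00, 0.68, 0.94; O6-H6 0.84, 0.52, 0.00; C9-N2 1.06, 0.82, 0.05; C4-H4 0.93, 0.17, 0.00; C9-O6 0.94, 1.14, 1.90. C4-H4 is the bond from the tertiary carbon to its hydrogen, and C9-N2 ties the amino group to the carbon that also holds the hydroxyl group; of the bonds that form or break, C4-H4, which breaks, has come furthest at the transition state, 82% of its change in bond order, and C9-N2, which breaks, least, 24%. Over the bonds that form or break (C4-H6, N2-H4, O6-H6, C9-N2 and C4-H4), and not over those that only change their order, the synchronicity at the transition state comes to 0.73; at 1 all of them would have gone through the same share of their change in bond order. The Wiberg orders of an atom's own changing bonds, summed at the reactant end of the path, then at the transition state, then at the product end: C4 (C4-H6 and C4-H4): 0.93, 0.50, 0.93, with its lowest value at the transition state; N2 (N2-H4 and C9-N2): 1.06, 1.50, 0.99, with its highest value at the transition state. Where a labelled atom with two or more changing bonds is more negative at the transition state than at either end of the path, the sum of these bonds' orders is lowest at the transition state, by 0.10 or more against both ends, in 95 of every 100 such atoms in the steps computed for this set as this one was, neither lowest nor highest by that much in 5, and highest in 0; C4 belongs to the 95 with the lowest sum at the transition state. For this exchange of hydrogens at C4 with release of ammonia the computed path has a barrier in electronic energy above the minimum at the reactant end of the path at ωB97M-V/def2-TZVP//B3LYP-D3(BJ)/def2-SVP in the gas phase that comes to 70.8 kcal/mol.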